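The forecaster saw the structures, the bonds that change, the level and the medium. It saw no number from the calculation. I take the same seat and start where it started, with the drawing.

The step as drawn: `COC(=O)[c:9]1o[cH:5][cH:7][cH:6]1.COCC[CH:1]=[O:4]>>COCC[C@H:1]1[C@:9]2(C(=O)OC)O[C@@H:5]([CH:7]=[CH:6]2)[O:4]1`.

As drawn, from left to right, this step is a hetero-Diels-Alder reaction of a diene with a heterodienophile.

Partner A is `COC(=O)[c:9]1[cH:6][cH:7][cH:5]o1`, which bears C5, C6, C7 and C9, and partner B is `COCC[CH:1]=[O:4]`, which bears C1 and O4.

I read the drawing before anything else. Partner A is a five-membered ring with one oxygen in it. C9 carries the ester group. C5 is the other carbon joined to the ring oxygen. Partner B offers a carbon-oxygen double bond, C1-O4. Two bonds form: C9-C1 and C5-O4. C1-O4 drops to a single bond. C9-C6 and C7-C5 drop to single bonds. C6-C7 rises to a double bond. In the product, C5 is bonded to two oxygens.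

Now the forecaster's reasoning. The forecaster reasoned that the ring of partner A should resist giving up its stabilization. It thought the ester group at C9 would make the diene a poor donor. It expected the aldehyde to be a weak partner with no acid present. The forecaster concluded that the barrier should stand above that of an ordinary diene with an activated alkene. The forecaster expected the two forming bonds to be uneven at the transition state. It reasoned that C9-C1 should be the advanced one, because the carbonyl carbon should hold the larger orbital coefficient. It expected C5-O4 to stay long, since it mistook oxygen for the less nucleophilic partner at a distance, though in a carbonyl the oxygen is the nucleophilic end. The forecaster reasoned from the barrier, the partly intact ring and the one long bond, and it judged the transition state central.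

Now the calculation. I begin with the shape of the path. The path has a single stage. Its saddle point has a single imaginary frequency of 561i cm-1.

I go to the new carbon-carbon bond. The optimised saddle point has a C9-C1 distance of 1.91 Å at the transition state. The forecast of 2.05 Å for C9-C1 came out 0.14 Å too long, which counts as a hit.

The new carbon-oxygen bond is my next stop. Here the structure shows a C5-O4 distance of 1.89 Å. The forecast of 2.40 Å for C5-O4 came out 0.51 Å too long.

I want the end point of both bonds as a yardstick. The product end of the path has a C9-C1 distance of 1.58 Å at the product end of the path and a C5-O4 distance of 1.45 Å.

Lengths alone leave me short of a measure. Charges are IAO charges and bond orders are Wiberg bond orders in the IAO basis, at B3LYP-D3(BJ)/def2-SVP.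

How far have the bonds come? At the saddle point I find a bond order of 0.55 for C9-C1 at the transition state and a bond order of 0.44 for C5-O4. C9-C1 stands at 60% of its change in bond order, and C5-O4 stands at 49% of its change in bond order. The two forming bonds have made 54% of their change in bond order on average.

As to the look of the transition state, the blind forecast that the transition state would be central holds: the transition state is central.

What of the imaginary mode? Of the stretching of the two forming bonds in the imaginary mode, C9-C1 makes up 55%, and of the stretching of the two forming bonds in the imaginary mode, C5-O4 makes up 45%.

The bonds of the old ring are next on my list. There I read a bond order of 1.65 for C6-C7 at the transition state, a bond order of 1.16 for C9-C6 and a bond order of 1.19 for C7-C5. The carbonyl of partner B stands at a bond order of 1.32 for C1-O4.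

Which way does charge go? Partner A has given up 0.21 e of charge at the transition state, and partner B has taken up 0.21 e of charge at the transition state. I check one atom at each side of the carbonyl. C1 starts with a charge of 0.27 e on C1 at the reactant end of the path and then has a charge of 0.14 e on C1 at the transition state. O4 starts with a charge of -0.38 e on O4 at the reactant end of the path and then has a charge of -0.46 e on O4 at the transition state.

The frontier orbitals come next. The gap from the HOMO of partner A to the LUMO of partner B at B3LYP-D3(BJ)/def2-SVP, 6.0 eV, is larger than the gap from the HOMO of partner B to the LUMO of partner A at B3LYP-D3(BJ)/def2-SVP, 5.7 eV.

Now the cost of the step. I need the convention in place. What follows is electronic energy with zero-point energy at ωB97M-V/def2-TZVP on geometries from B3LYP-D3(BJ)/def2-SVP in the gas phase, with each barrier counted from the separated molecules, wherever nothing else is named.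

I split the climb into parts. The 31.5 kcal/mol of electronic energy to distort partner A, the 20.6 kcal/mol of electronic energy to distort partner B and the electronic interaction energy of -26.9 kcal/mol between them add up to the barrier of 25.2 kcal/mol in electronic energy above the separated molecules at B3LYP-D3(BJ)/def2-SVP in the gas phase.

Then the far side of the step. The two relaxed sides differ by a 7.3 kcal/mol reaction energy between the separate, relaxed molecules of the two sides, in electronic energy with zero-point energy at ωB97M-V/def2-TZVP//B3LYP-D3(BJ)/def2-SVP in the gas phase.

Last, the barrier itself, and I look at it across methods. Keeping the structures of the saddle point and of the minima on both sides as B3LYP-D3(BJ)/def2-SVP gave them, the barrier in electronic energy with zero-point energy above the separated molecules in the gas phase is 27.2 kcal/mol at B3LYP-D3(BJ)/def2-SVP, 27.9 kcal/mol at M06-2X/6-311+G(d,p), 25.5 kcal/mol at M06-2X/6-31G(d), 26.4 kcal/mol at PBE0-D3(BJ)/def2-TZVP and 27.8 kcal/mol at ωB97M-V/def2-TZVP.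

The blind forecast of 27.0 kcal/mol for the barrier in electronic energy with zero-point energy above the separated molecules at ωB97M-V/def2-TZVP//B3LYP-D3(BJ)/def2-SVP in the gas phase came out 0.8 kcal/mol too low, which counts as a hit.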